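Look at the step as drawn, with its labels: `C[C:7]([CH3:9])=[CH:2][N-:10][N+:6]#[C:4]C(F)(F)F>>C[C:7](=[CH2:9])/[CH:2]=[N:10]\[N:6]=[CH:4]\C(F)(F)F`. What sits at the reacting atoms? At one end you find C4, the nitrile carbon, which carries a trifluoromethyl group and stands next to N6, the nitrogen with the formal plus charge. At the other end you find C9, the carbon of a methyl group on C7, and C7 carries a second methyl group as well. Between those ends lie the vinyl carbon C2 and N10, the nitrogen with the formal minus charge.

The step drawn here, read from left to right, is a [1,6] shift of hydrogen from a methyl group, cis to the dipole on the far carbon of the vinyl group, to the nitrile carbon of an N-vinyl nitrile imine, giving an azine.

This shift is one of two rival steps of this nitrile imine, and this calculation does not show it to beat the other, ring closure to a 4H-pyrazole.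

What do you have on each side? On the left stands the nitrile imine, a neutral molecule with its two opposite formal charges on neighbouring nitrogens. On the right stands the azine, drawn with no formal charges at all and with a carbon-nitrogen double bond on each side of the nitrogen-nitrogen link. Which bonds are new, and which are gone? H9-C4 forms and H9-C9 breaks, and the nitrile carbon C4 now bears the former H9. What becomes of the chain between them? C9-C7 rises to a double bond, which turns the methyl group into a methylene end. C7-C2 drops to a single bond, and C2-N10 rises to a double bond. The triple bond at the nitrile carbon is drawn as a double bond on the right.

The two reaction energies told here are taken between the reactant and the product, each at its lowest located minimum, as the product side's energy less the reactant side's; everything here is at B3LYP-D3(BJ)/def2-SVP in the gas phase, the geometries and harmonic frequencies too; the class is one in which one molecule becomes another. The correction of this step is +0.5 kcal/mol: its reaction energy is -20.3 kcal/mol in electronic energy and -19.8 kcal/mol with zero-point energy. Every vibration keeps some energy even at absolute zero, its zero-point energy, and the correction is the change of that energy; no molecule is gained or lost here, so the correction reflects stiffer or softer vibrations, not more or fewer of them. Over 17,607 computed steps of every class in which one molecule becomes another (up to 26 non-hydrogen atoms), the correction has a median of 0.0 kcal/mol, and four in five lie between -0.9 kcal/mol and +1.9 kcal/mol; without a class to go by, the rule by the count of molecules gives the estimate: the electronic reaction energy itself, with a margin of 1.9 kcal/mol. Counting this class alone, 99 steps give a median correction of +0.7 kcal/mol, four in five between +0.3 kcal/mol and +1.0 kcal/mol; this step lies inside that range. The reaction energy with zero-point energy of a further step of this class is estimated as its electronic reaction energy plus 0.7 kcal/mol, the margin being 0.4 kcal/mol, and at least four in five of the counted corrections lie that near the median; a margin here is on the correction alone, not on the reaction energy's own accuracy; the class's margin, 0.4 kcal/mol, is more than half of its median correction's 0.7 kcal/mol: the class's rule tells the sign of the correction rather than its size. Here the rule by the count of molecules leaves -20.3 kcal/mol as it stands, and the calculation gives -19.8 kcal/mol: a gap of 0.5 kcal/mol, inside that rule's margin of 1.9 kcal/mol. With the class's median instead, -20.3 kcal/mol plus 0.7 kcal/mol makes -19.6 kcal/mol, 0.2 kcal/mol away from the computed -19.8 kcal/mol, inside the class's margin of 0.4 kcal/mol; the nearer estimate is the class's.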